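How high is the barrier when the substrate `c1c[nH]c2cc(ccc21)C(=O)Nc1c([O-])c2ccccc2nc1` meets the allyl bromide `C(Br)C=C`, as in `O=C(c1ccc2c(c1)[nH]cc2)Nc1cnc2ccccc2[c:1]1[O-:9].C(=C)[CH2:8][Br:7]>>c1nc2c([c:1]([O:9][CH2:8]C=C)c1NC(=O)c1cc3c(cc1)cc[nH]3)cccc2.[Br-:7]`, and what does the transition state look like?

The forecaster's first thought on seeing the structures was that O9 would attack C8 from the rear and expel bromide. The change drawn is a halide displacement at carbon by an aryloxide. Let us follow its reasoning patiently, beginning with the nucleophile. The forecaster reasoned that the charge on O9 would spread into the ring and toward the ring nitrogen. It also reasoned that the neighbouring amide hydrogen would further stabilise the oxygen and would have to let go partly during the attack. Both effects should make O9 a weaker nucleophile than a plain phenoxide, so the barrier should rise. Now the other partner. The forecaster argued that the vinyl pi system of the allyl group should lower the transition state relative to a saturated primary bromide. Bromide should also be a good leaving group. In the forecaster's view these effects would pull against each other and fix the barrier between them. For the geometry, the forecaster pictured C8-Br7 stretched and O9-C8 long at the transition state.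

With those expectations in place, we can turn to the calculation.

A neural network potential named OrbMol v2 provided the coordinates and energies. For everything below, values are gas-phase electronic energy, measured from the two partners' complex, unless noted.

You asked how high the climb is. The calculation finds an 11.5 kcal/mol barrier. The blind guess of 14.0 kcal/mol for the barrier was 2.5 kcal/mol too high. The barrier rests on a single starting conformer.

You also asked what the transition state looks like. Look at the atoms around C8, where O9-C8 forms and C8-Br7 breaks. GFN2-xTB provided the Wiberg bond orders and the charges. The two bonds at C8 carry a bond order of 0.48 for C8-Br7 at the saddle point and a bond order of 0.24 for O9-C8. The oxygen's link to its ring carbon shows a bond order of 1.34 for C1-O9. As for the two partners, the substrate has given up charge at the transition state, and the allyl bromide has taken up charge at the transition state.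

Now take the distances, one bond at a time. On the bromine side, the computed structures give a C8-Br7 length of 1.98 Å in the path's first minimum. Next comes C8-Br7 at 2.46 Å at the saddle point. The forecast of 2.36 Å for C8-Br7 proved 0.10 Å too short.

On the oxygen side, the ether shows O9-C8 measuring 1.46 Å at the product end of the path. Beside it stands O9-C8 at 2.13 Å in the transition state. The forecast of 2.03 Å for O9-C8 turned out 0.10 Å too short. The potential was trained to match ωB97M-V with def2-TZVPD.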